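`C[C@H:3]1[CH:5]=[C:1](C(=O)C(F)(F)F)[O:9]1`

As drawn, each of the three ring carbons carries a different set of groups. C3 bears a methyl group and a hydrogen and is a stereogenic centre, with its configuration specified in the drawing. C5 bears one hydrogen and no other substituent. C1 bears the trifluoroacetyl group, a ketone whose carbonyl carbon holds a trifluoromethyl group, and C1 is also bonded to the ring oxygen, O9.

The reactant, `C[C@H]1C=C(C(=O)C(F)(F)F)O1`, is a four-membered ring of three carbons and one oxygen, with one double bond inside the ring. The labelled structure `C[C@H:3]1[CH:5]=[C:1](C(=O)C(F)(F)F)[O:9]1` puts O9 between C1 and C3, the double bond between C1 and C5, and a single bond between C3 and C5.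

The step opens this ring at one place. O9-C3 breaks, and no bond forms between atoms that were previously unconnected. In the same step, O9-C1 rises to a double bond, C5-C3 rises to a double bond, and C1-C5 drops to a single bond. The four ring atoms end up as an open chain in the order O9, C1, C5, C3.

The product, `C/C=C/C(=O)C(=O)C(F)(F)F`, labelled `C/[CH:3]=[CH:5]/[C:1](C(=O)C(F)(F)F)=[O:9]`, is an open-chain compound with two adjacent ketone groups and one carbon-carbon double bond. C1 is now a ketone carbon with O9 as its oxygen, and the trifluoroacetyl group stays attached to it, with the trifluoromethyl group at that end of the chain. C5 keeps its hydrogen and links C1 to C3. C3 keeps its methyl group and its hydrogen. The methyl group and C1 stand trans across the C5-C3 double bond as drawn, and that double bond is the stereogenic element of the product, while C3 is no longer a stereogenic centre.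

This reaction's class has a card, which rests on 54 reactions of our own computing; each is, as drawn, a four-electron ring opening of a 2H-oxete, and has a path that joins its two ends; all of them are computed here along the path that forms the new stereogenic double bond in the (E) form, start from a 2H-oxete with two groups, one of them a methyl group, and have 10 to 16 non-hydrogen atoms in all. A barrier counts from the minimum at the reactant end of the path; all energies are electronic, at ωB97M-V/def2-TZVP//B3LYP-D3(BJ)/def2-SVP in the gas phase. On the card the middle eight tenths of the barriers run from 18.9 kcal/mol to 26.8 kcal/mol, around a median of 24.9 kcal/mol. Tried on its own members, each left out in turn, the median of the others misses the calculated barrier by 2.8 kcal/mol on the mean; 56% of these estimates lie within two kcal/mol. For this reaction the estimate, the median of the other members, is 24.9 kcal/mol. Computed for this reaction itself, the barrier is 25.8 kcal/mol. That lies inside the span of the card's middle eight tenths. The estimate missed by 0.9 kcal/mol, too low; that is smaller than the card's mean error of 2.8 kcal/mol. At the saddle point, O9-C3 measures 1.96 Å to 2.07 Å in eight of ten of the card's reactions, 1.98 Å by the card's estimate and 1.98 Å in the calculation. The saddle point is central, judged by how far the bond changes have come.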